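`C[C:6](C)=[S+:4][O-:8].Fc1cc(F)cc([C:2]#[CH:3])c1`

Five atoms make up the ring in which the bonds change: C6, S4 and O8 from the sulfine, C2 and C3 from the alkyne. The reaction as drawn is `C[C:6](C)=[S+:4][O-:8].Fc1cc(F)cc([C:2]#[CH:3])c1>>C[C:6]1(C)[S:4][O:8][C:2](c2cc(F)cc(F)c2)=[CH:3]1`. The step drawn here, read from left to right, is a 1,3-dipolar cycloaddition of a sulfine (a thiocarbonyl oxide) to an alkyne.

Anyone planning to make this ring can read these things off the drawing. On the left, C6 carries two methyl groups and is double-bonded to S4, and S4 carries O8, with a formal plus charge on S4 and a formal minus charge on O8. In the alkyne, C2 carries the difluorophenyl ring and C3 carries the hydrogen. On the right, C6 is joined to C3 and O8 is joined to C2, so a five-membered ring closes, running C6, S4, O8, C2, C3, with a double bond between C2 and C3. The methyl groups, the fluorines and the hydrogen on C3 stay where they are drawn. Two bonds form, C6-C3 and O8-C2. C6-S4 drops to a single bond, and C3-C2 drops to a double bond. What the drawing leaves open is the route between the two sides, and the calculation speaks to that.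

What follows is electronic energy at B3LYP-D3(BJ)/def2-SVP in the gas phase wherever nothing else is named, with each barrier counted from the complex of the two partners. By bond order is meant the Wiberg bond order in the IAO basis.

Walking the path from the reactant end, look at C6-C3 and O8-C2. 26% into the stretch of the path in which the bonds change, the electronic energy at B3LYP-D3(BJ)/def2-SVP in the gas phase stands at 22.1 kcal/mol above the complex of the two partners; C6-C3 is 2.15 Å long (bond order 0.33), O8-C2 is 2.48 Å long (0.15).

Where does the transition state lie? The transition state lies at 30% of the stretch of the path in which the bonds change, and judged by how far the bond changes have come, the transition state is early.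

How high does that saddle point stand? The calculation gives a 22.4 kcal/mol barrier in electronic energy above the complex of the two partners at B3LYP-D3(BJ)/def2-SVP in the gas phase. Beside it stands a 29.9 kcal/mol barrier in electronic energy above the complex of the two partners at ωB97M-V/def2-TZVP//B3LYP-D3(BJ)/def2-SVP in the gas phase.

Do the two new bonds change in one go or one after the other? Along the path the bonds change in one stage, and along the path O8-C2 lags behind C6-C3.

Where does each new bond reach its midpoint? C6-C3 is half changed at 34% of the stretch of the path in which the bonds change, and O8-C2 is half changed at 65% of that stretch.

Now look again at C6-C3 and O8-C2. 100% into the stretch of the path in which the bonds change, the electronic energy at B3LYP-D3(BJ)/def2-SVP in the gas phase stands at 32.5 kcal/mol below the complex of the two partners; C6-C3 is 1.55 Å long (bond order 0.98), O8-C2 is 1.44 Å long (0.98).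

At 100% of that stretch the path is not yet at its end: the energy there lies 18.4 kcal/mol above the minimum at the product end of the path. In the calculation, the step has a reaction energy in electronic energy between the minima at the two ends of the path at B3LYP-D3(BJ)/def2-SVP in the gas phase that comes to -50.9 kcal/mol. The def2-SVP basis is too small for the bonds of oxidised sulfur. B3LYP-D3(BJ)/def2-SVP puts this step's reaction energy too low: on the same geometries ωB97M-V/def2-TZVP gives -42.4 kcal/mol.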